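`CCOc1ccc(/[C:4]([N:7]=[N+:9]=[N-:1])=[N:2]\C)cc1`

Start with C4, the carbon at the centre of the reactant, `CCOc1ccc(/[C:4]([N:7]=[N+:9]=[N-:1])=[N:2]\C)cc1`. Three things are attached to it. One is a benzene ring, and that ring carries an ethoxy group at the para position, straight across from C4. The second is a double bond to N2, and N2 carries a methyl group. The third is an azide chain, attached through N7 and running on through N9 to the end nitrogen, N1. As drawn, the chain has a formal plus charge on N9 and a formal minus charge on N1. N7, N9 and N1 carry no hydrogens and no other groups. That makes the methyl group the one substituent on the reacting nitrogens, and the ethoxy-bearing benzene ring the one substituent on the reacting carbon.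

Now for what happens at these atoms. The nitrogen that carries the methyl group bonds to the end of the azide chain: N2-N1 forms, and this new bond closes the ring. C4-N7 rises to a double bond, and N2-C4 and N7-N9 drop to single bonds. The carbon-nitrogen double bond has moved from one side of C4 to the other. As drawn, no bond breaks, and nothing leaves the molecule: reactant and product are made of the same atoms.

The product is `CCOc1ccc(-[c:4]2[n:7][n:9][n:1][n:2]2C)cc1`, a tetrazole. Its ring has five members, one carbon and four nitrogens. Going round it, the atoms run C4, N7, N9, N1, N2 and back to C4. The drawn formal charges are gone. The benzene ring stays on C4, now a ring carbon, with the ethoxy group still para to it. The methyl group stays on N2, now a ring nitrogen lying between C4 and N1.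

This reaction's class has a card, which rests on 32 reactions of our own computing; each is, as drawn, an azide-tetrazole ring closure, and has a path that joins its two ends; all of them start from an N-methylbenzimidoyl azide with a group in the para position. Energies are electronic energies at ωB97M-V/def2-TZVP//B3LYP-D3(BJ)/def2-SVP in the gas phase; a barrier counts from the minimum at the reactant end of the path. The card's median barrier is 13.8 kcal/mol, and eight of ten of its barriers lie between 13.7 kcal/mol and 13.9 kcal/mol. Tried on its own members, each left out in turn, the median of the others misses the calculated barrier by 0.1 kcal/mol on the mean; 100% of these estimates lie within two kcal/mol. For this reaction the estimate, the median of the other members, is 13.8 kcal/mol. The barrier from the calculation itself is 13.7 kcal/mol. That lies at the lower edge of the span of the card's middle eight tenths. At 0.1 kcal/mol too high, the estimate's miss is about as large as the card's mean error of 0.1 kcal/mol. At the saddle point, N2-N1 measures 2.19 Å to 2.20 Å in eight of ten of the card's reactions, 2.20 Å by the card's estimate and 2.20 Å in the calculation. Judged by how far the bond changes have come, the transition state is early.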